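Let us begin at the reactant end of the path, before any bond has started to change. Write the whole step out with its labels: `C[C@@H:8]1[O:2][C:9](=O)[CH2:4][CH:6]=[C:1]1c1ccc(Br)cc1>>C/[CH:8]=[C:1](/c1ccc(Br)cc1)[CH:6]=[CH2:4].O=[C:9]=[O:2]`. As drawn, from left to right, this step is a retro-hetero-Diels-Alder loss of carbon dioxide from a 3,6-dihydro-2-pyranone to a diene.

What are you looking at on the left? A single molecule built on a six-membered ring. Walk round that ring with me. Start at C8 and go to the ring oxygen O2, then on to C9, the carbonyl carbon of a ring ester. From C9 you reach the methylene carbon C4, then C6, then C1, and C1 closes the ring back to C8. The ring's one carbon-carbon double bond joins C6 and C1.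

What does each reacting atom bear? C8 bears a methyl group and a hydrogen, and it is the ring's one stereocentre. C1, its neighbour, bears an aryl group: a phenyl ring with a bromine atom in the para position. C6 bears one hydrogen and C4 bears two. C9 bears its carbonyl oxygen and no hydrogen. O2 has only its two ring neighbours, C8 and C9.

And on the right? Two molecules, and neither has the six-membered ring. One is carbon dioxide, made of C9, O2 and the carbonyl oxygen. The other is the diene `[CH2:4]=[CH:6]/[C:1](=[CH:8]\C)c1ccc(Br)cc1`, a chain of four carbons running C8, C1, C6, C4. C8 keeps its methyl group and its hydrogen, but it is a stereocentre no longer. C1 keeps its aryl group, and C4 is now a methylene end.

Which bonds have to change to get there? Two bonds break: C4-C9 and C8-O2. These are the two links that tie the carbon dioxide unit to the four-carbon chain. No new bond forms between atoms that were apart. The other changes are changes of order. C4-C6 rises to a double bond. C1-C8 rises to a double bond. O2-C9 rises to a double bond. C6-C1 drops to a single bond. That makes six bonds in all, and all six change in the same step.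

At B3LYP-D3(BJ)/def2-SVP in the gas phase: electronic energies, counted from the minimum at the reactant end of the path; a bond's progress is the share made of its change in Wiberg bond order between the path's two ends. The barrier comes to 44.7 kcal/mol, the reaction energy to +2.6 kcal/mol. At the saddle point C4-C9 measures 1.81 Å (bond order 0.58) and C8-O2 measures 2.21 Å (bond order 0.25). There the two breaking bonds have come 56% of their way on the mean; in its class, 409 steps computed alike, the median is 53% and eight of ten lie between 50% and 56%: this step lies at the upper edge of that span, within a point of its end. Halved at the median of their reaction energies, -0.4 kcal/mol, these steps show a median of 53% at the saddle points of the half with the lower reaction energies and of 54% in the other half: within a point of each other: in this class the two halves do not part; this step is of the half with the higher reaction energies. Three classes, computed alike and ordered by their median reaction energies, each with that median and, behind it, the median of how far the bonds have come at its saddle points: an intramolecular Diels-Alder reaction, 166 steps: -36.3 kcal/mol, 35%; a 1,3-dipolar cycloaddition of a diazo compound to an alkene, 657 steps: -23.3 kcal/mol, 34%; this step's class, 409 steps: -0.4 kcal/mol, 53%. Of every 100 steps of this step's class 0 have the bond in C4-C9's place further along at the saddle point, 100 the one in C8-O2's place, and in 0 the two are level or no call can be made; in this step C8-O2 is the further along. On a next step of this step's class allow for 3 points to either side of the class's median: eight of ten or more of its steps lie within that. At the more reliable ωB97M-V/def2-TZVP the median reaction energy for the 1,3-dipolar cycloaddition of a diazo compound to an alkene would be about -31 kcal/mol in place of -23.3 kcal/mol.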